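I have this step, `C[Si](C)(C)O/[CH:3]=[CH:8]/[CH:1]=[CH:6]\[CH:4]=[CH2:5]>>C[Si](C)(C)O[C@H:3]1[CH2:5][CH:4]=[CH:6][CH:1]=[CH:8]1`: how far does its barrier depend on the kind of calculation, and what can I carry over to a next step of its class?

One bond has to be made, C5-C3. No bond has to be broken outright, and no atom leaves. Five other bonds change their order. The step drawn here, read from left to right, is a 6 pi electrocyclic ring closure.

The reactant, `[CH2:5]=[CH:4]/[CH:6]=[CH:1]\[CH:8]=[CH:3]\O[Si](C)(C)C`, is an open chain of six carbon atoms in the sequence C3, C8, C1, C6, C4, C5, in which three double bonds alternate with two single bonds. The double bonds lie between C3 and C8, between C1 and C6, and between C4 and C5; the single bonds joining them are C1-C8 and C4-C6. The chain has one substituent, a trimethylsilyloxy group on C3: its oxygen is bonded to C3 and to silicon, and the silicon bears three methyl groups. C3, C8, C1, C6 and C4 bear one hydrogen each, and C5 is a methylene end with two hydrogens. Across the double bond between C1 and C6, C8 and C4 stand cis; across the double bond between C3 and C8, the oxygen and C1 stand trans.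

C5-C3 forms between the two ends of the chain. C8-C3 drops to a single bond, C1-C8 rises to a double bond, C6-C1 drops to a single bond, C4-C6 rises to a double bond, and C5-C4 drops to a single bond. The product, `C[Si](C)(C)O[C@@H:3]1[CH:8]=[CH:1][CH:6]=[CH:4][CH2:5]1`, is a cyclohexadiene with a new six-membered ring: C3 now bears the trimethylsilyloxy group, one hydrogen, C8 and C5, and is drawn as a stereocentre of one configuration, while C5 is a ring methylene.

Both barriers are electronic energies in the gas phase, counted from the reactant at its lowest located minimum, on geometries from B3LYP-D3(BJ)/def2-SVP. This step's barrier is 25.0 kcal/mol at B3LYP-D3(BJ)/def2-SVP and 27.0 kcal/mol at ωB97M-V/def2-TZVP: it moves by +2.0 kcal/mol. The class's own record, 171 steps computed alike: a median move of +1.8 kcal/mol, eight of ten from +1.0 kcal/mol to +3.1 kcal/mol: this step lies inside that span. For a next step of this class computed alike: add the class's median to the barrier at B3LYP-D3(BJ)/def2-SVP and allow for 1.3 kcal/mol: in eight of ten or more of these steps the sum lay that near the barrier at ωB97M-V/def2-TZVP. For this step too the sum came within the allowance: 26.8 kcal/mol, 0.2 kcal/mol from its barrier at ωB97M-V/def2-TZVP; without the median added the miss is 2.0 kcal/mol; this step is itself among the 171 steps counted.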